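A forecaster shown only the structures would look first at the two reacting ends and the ring they must close. The step as drawn is `Clc1ccccc1[N:7]=[N+:5]=[N-:1].c1coc([C:3]#[CH:4])c1>>Clc1ccccc1-[n:7]1[n:5][n:1][c:3](-c2ccco2)[cH:4]1`. As drawn, from left to right, this step is a 1,3-dipolar cycloaddition of an azide to an alkyne. Partner A is `[N-:1]=[N+:5]=[N:7]c1ccccc1Cl`, which bears N1, N5 and N7, and partner B is `[CH:4]#[C:3]c1ccco1`, which bears C3 and C4. The azide chain runs N7, N5, N1, and N7 is bonded to the chlorophenyl ring at the carbon next to the one bearing chlorine. C3 and C4 are the two carbons of the alkyne; C3 is bonded to the furan ring at the carbon next to its oxygen, and C4 carries a hydrogen. The bonds N7-C4 and N1-C3 form, and in the product N7, N5, N1, C3 and C4 make up one ring.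

The forecaster argued that the azide would have to bend and the alkyne distort before stabilising overlap set in. The forecaster judged that neither partner carried a strongly withdrawing or donating group that would narrow the frontier gap decisively. It expected only mild activation from the furan ring and the chlorophenyl ring. It guessed a barrier above the weakly bound complex with no decisive help from either group. The forecaster mistook N1 for the more nucleophilic end, which in an azide is the substituted nitrogen, here N7. It expected N1 to attack the substituted carbon C3 and N7 to approach the terminal carbon C4. The forecaster concluded that N7-C4 should be the more advanced bond and somewhat shorter, while N1-C3 should lag as the longer of the two. The forecaster pictured both bonds as only partly developed, and it expected the transition state to sit in the middle of the path.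

The calculation now takes these matters in turn. What follows is enthalpy at ωB97M-V/def2-TZVP on geometries from B3LYP-D3(BJ)/def2-SVP in the gas phase, with each barrier counted from the complex of the two partners, wherever nothing else is named. The frontier orbitals of the two partners come next. The gap from the HOMO of partner B to the LUMO of partner A at B3LYP-D3(BJ)/def2-SVP, 4.9 eV, is smaller than the gap from the HOMO of partner A to the LUMO of partner B at B3LYP-D3(BJ)/def2-SVP, 5.6 eV. The following question is what it costs to bring the two partners to their geometries at the transition state. The 16.1 kcal/mol of electronic energy to distort partner A, the 8.5 kcal/mol of electronic energy to distort partner B and the electronic interaction energy of -12.6 kcal/mol between them add up to the barrier of 12.0 kcal/mol in electronic energy above the separated molecules at B3LYP-D3(BJ)/def2-SVP in the gas phase. For the step as a whole, the calculation arrives at a 21.2 kcal/mol barrier at ωB97M-V/def2-TZVP//B3LYP-D3(BJ)/def2-SVP in the gas phase, in enthalpy, above the complex of the two partners. The blind forecast of 25.5 kcal/mol for the barrier in enthalpy above the complex of the two partners at ωB97M-V/def2-TZVP//B3LYP-D3(BJ)/def2-SVP in the gas phase turned out 4.3 kcal/mol too high. Beyond the saddle point comes a -67.5 kcal/mol reaction energy at ωB97M-V/def2-TZVP//B3LYP-D3(BJ)/def2-SVP in the gas phase, in enthalpy, between the minima at the two ends of the path.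

The geometry of the saddle point is the next concern. The optimised structure has N7-C4 measuring 2.16 Å at the transition state. The forecast of 2.16 Å for N7-C4 turned out exactly right, which counts as a hit. In the same structure we find N1-C3 measuring 2.21 Å. The forecast of 2.30 Å for N1-C3 turned out 0.09 Å too long, which counts as a hit. The path ends with N7-C4 measuring 1.36 Å at the product end of the path and N1-C3 measuring 1.37 Å.

Bond orders give a second measure of the same geometry. By bond order is meant the Wiberg bond order in the IAO basis, by charge the IAO charge, at B3LYP-D3(BJ)/def2-SVP. The saddle point carries a bond order of 0.28 for N7-C4 at the transition state and a bond order of 0.28 for N1-C3. Beside them stand a bond order of 2.15 for N5-N1 and a bond order of 2.44 for C4-C3. On average the two forming bonds stand at 22% of their change in bond order. As to where the saddle point lies along the path, the blind forecast that the transition state would be central does not hold: this is an early transition state.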